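`C[C@H:4]1[CH2:9][C:1](c2ccc(C(F)(F)F)cc2)=[N:8]1`

The bonds that have to change are C9-C4, C9-C1, N8-C4 and C1-N8, in the reaction `C[C@H:4]1[CH2:9][C:1](c2ccc(C(F)(F)F)cc2)=[N:8]1>>C/[CH:4]=[N:8]\[C:1](c1ccc(C(F)(F)F)cc1)=[CH2:9]`.

The step drawn here, read from left to right, is a four-electron ring opening of a 1-azetine.

The reactant is a ring of four atoms, three carbons and one nitrogen, which run in the order C1, N8, C4, C9. C1 carries the aryl group, a phenyl ring with a trifluoromethyl group para to the point of attachment, and is joined to N8 by the one double bond of the ring. N8 bears no hydrogen and no substituent; its two neighbours are C1 and C4. C4 is a saturated carbon with a methyl group and one hydrogen, and it is the stereocentre of the molecule as drawn. C9 is a methylene carbon that links C4 to C1. The aryl group and the methyl group are the two substituents on the ring, and each keeps its single bond to the ring atom that carries it.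

C9-C4 breaks, and the ring opens there. C9-C1 rises to a double bond. N8-C4 rises to a double bond. C1-N8 drops to a single bond. The two structures are isomers, and C4 and C9 keep the hydrogens they have in the reactant.

The product is an open chain in which the new double bonds N8-C4 and C9-C1 are linked through the single bond C1-N8. C4 is now an imine carbon with its methyl group and hydrogen, C1 bears the aryl group, and C9 is a methylene end. As drawn, the methyl group and C1 stand on the same side of the N8-C4 double bond.

On geometries from B3LYP-D3(BJ)/def2-SVP throughout: electronic energies in the gas phase, with barriers from the reactant at its lowest located minimum.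

From B3LYP/def2-SVP to B3LYP-D3(BJ)/def2-SVP this step's barrier goes from 39.2 kcal/mol to 38.1 kcal/mol: by -1.1 kcal/mol.

In its class, 328 steps computed alike, the same change comes to -0.3 kcal/mol in the median and to between -1.3 kcal/mol and +0.3 kcal/mol in eight of ten: this step lies inside that span.

A small median move, -0.3 kcal/mol: on a next step of this class computed alike allow for 1.0 kcal/mol around the barrier at B3LYP/def2-SVP with the median added: so near the sum came to the barrier at B3LYP-D3(BJ)/def2-SVP in eight of ten or more of these steps.

For this step too the sum came within the allowance: 38.9 kcal/mol, 0.8 kcal/mol from its barrier at B3LYP-D3(BJ)/def2-SVP.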